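`CO[C@@:1]12[CH:3]=[CH:11][C@@H:2]([O:6][C:5]1=O)[C:4](OC)=[CH:10]2`

C1 carries a methoxy group and is bonded to three further carbons: the carbonyl carbon C5 and the ring carbons C3 and C10. C2 carries a hydrogen and the ring oxygen O6, and its neighbour C4 carries the second methoxy group. C5 and O6 are joined to each other and form a bridge of two atoms between C1 and C2, while C3-C11 and C10-C4 are drawn as double bonds. The reaction as drawn is `CO[C@@:1]12[CH:3]=[CH:11][C@@H:2]([O:6][C:5]1=O)[C:4](OC)=[CH:10]2>>CO[c:1]1[cH:3][cH:11][cH:2][c:4](OC)[cH:10]1.O=[C:5]=[O:6]`. Two bonds break, C1-C5 and C2-O6, and the bridge leaves as a separate molecule. O6-C5 rises to a double bond, and the six carbons left behind make up the ring of the dimethoxybenzene. The step drawn here, read from left to right, is a retro-Diels-Alder loss of carbon dioxide from the bicyclic adduct of a 2-pyrone and an alkyne.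

How high is the saddle point between these two ends? How far does that number move when the level changes on the same geometries, and how far when a continuum solvent enters? What energy separates the two ends of the path? What follows is electronic energy at ωB97M-V/def2-TZVP on geometries from B3LYP-D3(BJ)/def2-SVP in the gas phase wherever nothing else is named, with each barrier counted from the reactant at its lowest located minimum. In the calculation, the saddle point stands at a 19.8 kcal/mol barrier in electronic energy above the reactant at its lowest located minimum at ωB97M-V/def2-TZVP//B3LYP-D3(BJ)/def2-SVP in the gas phase. The same saddle point carries a different number at each level. On the geometries optimised at B3LYP-D3(BJ)/def2-SVP, the saddle point's and those of the minima on both sides, the barrier in electronic energy above the reactant at its lowest located minimum in the gas phase comes to 14.5 kcal/mol at B3LYP-D3(BJ)/def2-SVP, 14.1 kcal/mol at B3LYP-D3(BJ)/6-31G(d), 16.8 kcal/mol at PBE0-D3(BJ)/def2-TZVP, 18.4 kcal/mol at ωB97X-D/def2-TZVP and 19.8 kcal/mol at ωB97M-V/def2-TZVP. Three comparisons start from the level of the geometries themselves. With the basis set exchanged and the functional kept, in electronic energy in the gas phase, the change from B3LYP-D3(BJ)/def2-SVP to B3LYP-D3(BJ)/6-31G(d)//B3LYP-D3(BJ)/def2-SVP moves the barrier, counted from the reactant at its lowest located minimum, by 0.4 kcal/mol, which counts as about the same. With a new functional and a new basis set, in electronic energy in the gas phase, the change from B3LYP-D3(BJ)/def2-SVP to PBE0-D3(BJ)/def2-TZVP//B3LYP-D3(BJ)/def2-SVP raises the barrier, counted from the reactant at its lowest located minimum, by 2.3 kcal/mol. The third comparison brings another functional: in electronic energy in the gas phase, the change from B3LYP-D3(BJ)/def2-SVP to ωB97X-D/def2-TZVP//B3LYP-D3(BJ)/def2-SVP raises the barrier, counted from the reactant at its lowest located minimum, by 3.9 kcal/mol.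

Two solvents come last, each through two continuum models. For the first solvent, going from the gas phase to a conductor-like polarizable continuum model of acetonitrile at B3LYP-D3(BJ)/def2-SVP, in electronic energy, lowers the barrier, counted from the reactant at its lowest located minimum, by 1.2 kcal/mol. With its second model, going from the gas phase to the SMD (solvation model based on density) continuum model of acetonitrile at B3LYP-D3(BJ)/def2-SVP, in electronic energy, lowers the barrier, counted from the reactant at its lowest located minimum, by 1.2 kcal/mol. Turning to the other solvent, going from the gas phase to a conductor-like polarizable continuum model of toluene at B3LYP-D3(BJ)/def2-SVP, in electronic energy, moves the barrier, counted from the reactant at its lowest located minimum, by 0.6 kcal/mol, which counts as about the same. With the second model of that solvent, going from the gas phase to the SMD (solvation model based on density) continuum model of toluene at B3LYP-D3(BJ)/def2-SVP, in electronic energy, moves the barrier, counted from the reactant at its lowest located minimum, by 0.7 kcal/mol, which counts as about the same.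

There remains the place where the step leads, the separated benzene derivative and carbon dioxide. The step has a reaction energy in electronic energy between the minima at the two ends of the path at B3LYP-D3(BJ)/def2-SVP in the gas phase that comes to -58.0 kcal/mol. The step has a reaction energy in electronic energy between the minima at the two ends of the path at ωB97M-V/def2-TZVP//B3LYP-D3(BJ)/def2-SVP in the gas phase that comes to -51.7 kcal/mol.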